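I begin with what the forecaster had. It could see the structures, the bonds that change, the level and the medium. It could see no number of the calculation. I take the same view. The step as drawn is `C(C1(CCCCC1)N(c1n[c:6](nc(n1)N)[Cl:8])C)#N.C[NH:4]C>>Nc1nc(N(C)C2(CCCCC2)C#N)n[c:6]([NH+:4](C)C)n1.[Cl-:8]`

I read the left side. The substrate has a ring of six atoms, three of them nitrogen. C6 stands between two ring nitrogens and carries Cl8. The other two ring carbons carry an amino group and a tertiary nitrogen. That nitrogen bears a methyl group and a cyclohexane ring, and the cyclohexane carbon bound to it also bears the cyano group. N4 is the nitrogen of the dimethylamine, and it bears one hydrogen.

Now the right side. C6-N4 forms and C6-Cl8 breaks. N4 keeps its hydrogen and carries a positive charge, and Cl8 leaves as chloride. Two neutral molecules give two ions.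

As drawn, the step is an attack by a neutral amine at a heteroaryl carbon that bears chlorine.

Now the forecaster's reasoning. The forecaster argued that making two ions from two neutral molecules would be costly. The amino group and the tertiary amino substituent should both donate into the ring. That donation would make C6 less electrophilic and would raise the barrier. It reasoned that bringing two molecules together would add a further price in free energy. The forecaster expected one transition state and no long-lived addition intermediate. It reasoned that the amine must donate strongly for the ring to push chloride out. It therefore expected C6-N4 to be fairly short at the transition state. The forecaster pictured chloride partly expelled, so it expected C6-Cl8 to be stretched well beyond its normal length.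

I turn to the calculation.

Both geometries and energies come from a neural network potential, OrbMol v2. Gas-phase free energy (low modes treated after Grimme, 298 K, 1 atm) is meant, measured from the isolated molecules, unless said otherwise.

I ask about the height. The step faces a 21.5 kcal/mol barrier. The blind forecast of 35.0 kcal/mol for the barrier proved 13.5 kcal/mol too high. The barrier is that of a single starting conformer.

Next come the two changing bonds. The charges and the Wiberg bond orders stem from GFN2-xTB.

I take the new bond. For it I set two pictures side by side: a C6-N4 distance of 1.49 Å at the path's end and a C6-N4 distance of 1.88 Å in the transition state. The forecast of 1.62 Å for C6-N4 lay 0.26 Å too short. The saddle point also shows a C6-N4 bond order of 0.42.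

What about charge? The dimethylamine has given up charge at the saddle point, and the substrate has taken up charge at the transition state.

Now the bond that breaks. The computed saddle point has a C6-Cl8 bond order of 0.87 at the transition state. For its length I again set two pictures side by side: a C6-Cl8 distance of 1.74 Å at the start of the path and a C6-Cl8 distance of 1.81 Å at the saddle point. The guess of 2.20 Å for C6-Cl8 proved 0.39 Å too long. The potential mimics ωB97M-V/def2-TZVPD. A fit to DFT on related steps lowered the energy of the saddle point by three tenths of a kcal/mol.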